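`C=[CH:7][NH:1]C.N[CH:3]=[O:8]`

The bonds to be made are N1-C3 and C7-O8, the bond to be broken is N1-C7, and all three stand in the reaction `C=[CH:7][NH:1]C.N[CH:3]=[O:8]>>C=[CH:7][O:8][C@H:3](N)[NH:1]C`. The steps classed with this one are steps that start from two molecules, taken from a public data set and computed anew; they share one pattern of bonds with it: a carbon-nitrogen bond forms, a carbon-oxygen bond forms, a carbon-nitrogen bond breaks and a carbon-oxygen double bond becomes a single bond. For the class it counts which bonds change and which of them share an atom, nothing else in the molecules; no member has more than 10 non-hydrogen atoms. The first molecule is a secondary amine. Its nitrogen N1 bears one hydrogen, a methyl group and a vinyl group, and the vinyl carbon attached to it, C7, carries one hydrogen and a double bond to a terminal methylene carbon. The second molecule is formamide. Its carbonyl carbon C3 bears one hydrogen and an amino group and is double-bonded to O8, which bears nothing else. N1 and C7 start as neighbours in one molecule, C3 and O8 as neighbours in the other. N1-C7 breaks and C7-O8 forms, which places the vinyl group on oxygen. N1-C3 forms, which joins the amine nitrogen to the formamide carbon, and C3-O8 drops to a single bond. At the saddle point the reacting atoms form a ring of four atoms, N1, C7, O8 and C3 in that sequence. The two molecules give one product. O8 now links C7 and C3. C3 bears a hydrogen, the amino group, O8 and the methylamino nitrogen N1, four different substituents, and the product is drawn with one configuration at this stereocentre. One level throughout, B3LYP-D3(BJ)/def2-SVP, geometries and harmonic frequencies included; 298.15 K, ideal gases at 1 atm each; in this class two molecules meet at the saddle point; each barrier is taken from the separated molecules. A Gibbs free energy of activation adds to the electronic barrier the changes in zero-point energy, thermal enthalpy and, times minus the temperature, entropy. This step's barrier is 62.2 kcal/mol in electronic energy and 76.2 kcal/mol in free energy: a correction of +14.0 kcal/mol. Taken alone the entropy term amounts to +13.3 kcal/mol; joining two freely moving molecules into one unit at the saddle point trades translation and rotation for vibration. Counted over 120 of the class's steps, the correction has a median of +14.0 kcal/mol; the middle four fifths reach from +11.8 kcal/mol to +15.4 kcal/mol; the step told here lies inside that range. With 14.0 kcal/mol added, the electronic barrier met the barrier in free energy within 2.2 kcal/mol in at least four of five counted steps; the same serves for a further step of the class. Applied here the rule yields 76.2 kcal/mol, the calculation 76.2 kcal/mol; that leaves 0.0 kcal/mol, which is inside the margin.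

How often such an estimate holds was counted on some computed cases of the class; for further cases it may hold less often.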